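`O=[S:2]1(=O)[CH2:4][CH:6]=[C:5](C2CC2)[C@@H:1]1c1ccccc1>>O=[S:2]=O.c1ccc(/[CH:1]=[C:5](/C2CC2)[CH:6]=[CH2:4])cc1`

`O=[S:2]1(=O)[CH2:4][CH:6]=[C:5](c2ncco2)[C@@H:1]1c1ccccc1>>O=[S:2]=O.c1ccc(/[CH:1]=[C:5](/c2ncco2)[CH:6]=[CH2:4])cc1`

The two reactions shown share their class: either one, taken from left to right as drawn, is a cheletropic loss of sulfur dioxide from a 3-sulfolene to a diene.

The single change between the two structures is the group on C5: the cyclopropyl member carries a cyclopropyl ring there, and the oxazol-2-yl member carries an oxazol-2-yl ring, joined to C5 through the ring carbon that lies between its nitrogen and its oxygen. The left-hand side of each reaction is one molecule, a five-membered ring built from S2, C4, C6, C5 and C1, with two oxygen atoms on S2, a phenyl group on C1 and the ring double bond between C6 and C5. The right-hand side is two molecules: sulfur dioxide and an open-chain diene whose four-carbon backbone runs C4, C6, C5, C1. For both members, the bonds that are gone are C4-S2 and C1-S2. No pair of atoms is newly bonded on the right-hand side. C4-C6 rises to a double bond, C5-C1 rises to a double bond, and C6-C5 drops to a single bond. The changed group therefore stands on an atom whose bonds change, on the left-hand side and on the right-hand side alike. On the left-hand side, that atom is next to C1, which is bonded to S2, and two bonds from S2 itself.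

Lower means more negative or less positive, and a lower member is named only where the two differ by more than 1.0 kcal/mol; the level B3LYP-D3(BJ)/def2-SVP and electronic energy are common to the four reaction energies; either member's reaction energy is a difference between the separate, relaxed molecules of the two sides: right-hand side less left-hand side; the structures of reactants and products were optimised once, in the gas phase, and both media use them.

In the gas phase the cyclopropyl member shows a reaction energy of 11.0 kcal/mol, the oxazol-2-yl member one of 9.2 kcal/mol; the oxazol-2-yl member's reaction energy is the lower of the two, by 1.8 kcal/mol.

In a conductor-like polarizable continuum model of toluene, 13.1 kcal/mol is computed as the reaction energy of the cyclopropyl member, 11.4 kcal/mol as that of the oxazol-2-yl member: a difference of 1.7 kcal/mol, and the oxazol-2-yl member lies lower.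

Run the oxazol-2-yl member's reaction forwards and the cyclopropyl member's backwards, on paper: the energy of that exchange is the oxazol-2-yl member's reaction energy less the cyclopropyl member's.

Between the gas phase and the conductor-like model of toluene the shifts in reaction energy are +2.1 kcal/mol for the cyclopropyl member, +2.2 kcal/mol for the oxazol-2-yl member; the difference reads -1.8 kcal/mol in the gas phase and -1.7 kcal/mol in the conductor-like model of toluene and so changes by 0.1 kcal/mol.

For this class the count runs over 365 pairs, which draw on 285 reactions: by size, reaction energies shift by 1.7 kcal/mol in the median and differences change by 0.2 kcal/mol; eight in ten differences change by no more than 0.5 kcal/mol; ranking is possible in the gas phase for 269 pairs: in the conductor-like model of toluene the ranking comes out the same in 262, opposite in none, too close to call in 7; that count includes this pair.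

If the pair is a new one of this class, estimate the difference in the conductor-like model of toluene by the one in the gas phase; eight times out of ten the two lie within 0.5 kcal/mol; the lower member stays the lower in 262 of 269 pairs that can be ranked; single reaction energies are shifted at least twice as much, 1.7 kcal/mol against 0.2 kcal/mol in the median; the counts compare one setting with the other and give no verdict on the continuum model.

Carried over unchanged, this pair's difference would be off by 0.1 kcal/mol, within the 0.5 kcal/mol allowed; and the oxazol-2-yl member keeps the lower reaction energy from the gas phase to the conductor-like model of toluene.

How often such an estimate holds was counted on some computed cases of the class; for further cases it may hold less often.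

The gas-phase reaction energies are better taken from ωB97M-V/def2-TZVP, which on the same geometries gives +19.2 kcal/mol for the cyclopropyl member and +18.6 kcal/mol for the oxazol-2-yl member. By those values the two reaction energies are too close to rank. In toluene, by the same solvent shifts as above, they become +21.3 kcal/mol for the cyclopropyl member and +20.8 kcal/mol for the oxazol-2-yl member, so there the two reaction energies are too close to rank.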